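`Clc1ccccc1/[CH:3]=[CH:8]/[CH:4]=[CH:6]\[CH:9]=[CH2:1]`

Let us start with the bonds. C1-C3 forms, and that is the one new bond on the board. C1 is the terminal methylene carbon of the triene chain; C3 is the carbon at the other end, the one that bears the chlorophenyl ring. Between them run C9, C6, C4 and C8. We write the open chain as `Clc1ccccc1/[CH:3]=[CH:8]/[CH:4]=[CH:6]\[CH:9]=[CH2:1]` and the closed product as `Clc1ccccc1[C@H:3]1[CH2:1][CH:9]=[CH:6][CH:4]=[CH:8]1`. C1 is joined to C3, so a ring closes, and as drawn it has six carbons.

Now the rest of the chain. C1-C9 drops to a single bond, C6-C4 drops to a single bond, and C8-C3 drops to a single bond. In exchange C9-C6 rises to a double bond and C4-C8 rises to a double bond. No bond breaks outright. The chlorophenyl group stays on C3 throughout.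

Before we write any energy we fix our convention: what follows is electronic energy at B3LYP-D3(BJ)/def2-SVP in the gas phase wherever nothing else is named, with each barrier counted from the reactant at its lowest located minimum. The saddle point and the minima on both sides come from that optimisation, and the two other levels are single points on those structures.

What do we want to know? How high is the barrier for closing C1-C3, and how does the number differ when we take the same structures to another level?

We take the shifts before the barriers. For the first of the other levels, in electronic energy in the gas phase, the change from B3LYP-D3(BJ)/def2-SVP to PBE0-D3(BJ)/def2-TZVP//B3LYP-D3(BJ)/def2-SVP moves the barrier, counted from the reactant at its lowest located minimum, by 0.6 kcal/mol, which counts as about the same. For the second, in electronic energy in the gas phase, the change from B3LYP-D3(BJ)/def2-SVP to ωB97X-D/def2-SVP//B3LYP-D3(BJ)/def2-SVP moves the barrier, counted from the reactant at its lowest located minimum, by 1.0 kcal/mol, which counts as about the same.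

Now we write the barriers themselves under the arrow, in the same order of levels: keeping the structures of the saddle point and of the minima on both sides as B3LYP-D3(BJ)/def2-SVP gave them, the barrier in electronic energy above the reactant at its lowest located minimum in the gas phase is 26.7 kcal/mol at B3LYP-D3(BJ)/def2-SVP, 26.1 kcal/mol at PBE0-D3(BJ)/def2-TZVP and 27.7 kcal/mol at ωB97X-D/def2-SVP.

That leaves the reaction energy of the ring closure. The geometry's own level yields a reaction energy of -11.7 kcal/mol in electronic energy between the separate, relaxed molecules of the two sides at B3LYP-D3(BJ)/def2-SVP in the gas phase. Next on the board we put a reaction energy of -14.7 kcal/mol in electronic energy between the separate, relaxed molecules of the two sides at PBE0-D3(BJ)/def2-TZVP//B3LYP-D3(BJ)/def2-SVP in the gas phase. The third entry is a reaction energy of -18.9 kcal/mol in electronic energy between the separate, relaxed molecules of the two sides at ωB97X-D/def2-SVP//B3LYP-D3(BJ)/def2-SVP in the gas phase.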